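Student: In `COC(=O)C=O`, how does the aldehyde hydrogen get across to the ester oxygen while carbon monoxide leaves, and where along the way does the energy peak?

Tutor: Start with what the drawing shows. With labels the reactant is `CO[C:4](=[O:2])[CH:8]=[O:6]`. C4 is the ester carbon: it bears a methoxy group and the carbonyl oxygen O2. Its neighbour C8 is the aldehyde carbon, which bears H8 and the oxygen O6. The two carbonyl carbons are joined directly. The products are carbon monoxide, `[O+:6]#[C-:8]`, and a fragment, `C[O+]=[C-:4][OH:2]`, in which C4 keeps its methoxy group and now carries a hydroxy group built from O2 and the former H8. Three bonds must therefore change as drawn. O2-H8 forms. C4-C8 breaks. C8-H8 breaks. The atoms C8, C4, O2 and H8 make up a four-membered ring at the transition state, and O6 lies outside it.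

What would one expect from the structures alone? A forecaster who saw no number reasoned that a hydrogen shift across four centres, coupled to the cleavage of a carbon-carbon bond and leaving a divalent carbon, should cost well above what pericyclic reactions usually ask. On the sequence, the forecaster reasoned that the hydrogen would have to let go of C8 as it slides toward O2, so that the new bond to oxygen should form only once the hydrogen is detached. The forecaster assumed a strongly uphill reaction, so it expected a transition state that looks like the products. It also expected hydrogen transfer and carbon-carbon cleavage to pass through one transition state, and it expected no hidden resting place on the way to the fragments.

Now walk along the computed path. Two conventions are needed: the level is B3LYP-D3(BJ)/def2-SVP in the gas phase and the energies are given in electronic energy, unless something else is named; a barrier is counted from the minimum at the reactant end of the path. Also, by bond order is meant the Wiberg bond order in the IAO basis.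

Look at the four-membered ring in the middle of the stretch, and ask where H8 stands between its two partners and what has become of the link between the carbonyl carbons: at 49% of the stretch of the path in which the bonds change the electronic energy at B3LYP-D3(BJ)/def2-SVP in the gas phase is 53.5 kcal/mol above the minimum at the reactant end of the path, with O2-H8 at 1.58 Å (bond order 0.12), C4-C8 at 2.03 Å (0.57), C8-H8 at 1.16 Å (0.75).

Where is the top? In the calculation the transition state comes at 58% of the stretch of the path in which the bonds change. The climb to it is a barrier in electronic energy above the minimum at the reactant end of the path at B3LYP-D3(BJ)/def2-SVP in the gas phase that comes to 60.7 kcal/mol. On the same geometries, a second level yields a barrier in electronic energy above the minimum at the reactant end of the path at ωB97M-V/def2-TZVP//B3LYP-D3(BJ)/def2-SVP in the gas phase that comes to 60.0 kcal/mol. As to the height, the blind forecast of 62.0 kcal/mol for the barrier in electronic energy above the minimum at the reactant end of the path at B3LYP-D3(BJ)/def2-SVP in the gas phase was 1.3 kcal/mol too high, which counts as a hit.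

How do the two bonds to hydrogen share the work? C8-H8 reaches half of its change at 58% of the stretch of the path in which the bonds change, and O2-H8 reaches half of its change at 58% of that stretch. Regarding that sequence, the blind forecast that C8-H8 would change before O2-H8 along the path does not hold: along the path C8-H8 and O2-H8 change together.

The next thing to ask is how far each bond has come at the top. O2-H8, C4-C8 and C8-H8 are about equally far along at the transition state. For the place of the saddle point: the blind forecast that the transition state would be late does not hold: judged by how far the bond changes have come, the transition state is central.

Now go to the product end and look again at the same three distances, with the former H8 on O2 and carbon monoxide moving off: at 99% of the stretch of the path in which the bonds change the electronic energy at B3LYP-D3(BJ)/def2-SVP in the gas phase is 47.6 kcal/mol above the minimum at the reactant end of the path, with O2-H8 at 0.98 Å (bond order 0.77), C4-C8 at 2.46 Å (0.17), C8-H8 at 2.05 Å (0.07).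

The blind forecast that the path would run in one stage holds: the path runs in one stage.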